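For the step `[CH3:7][OH:8].CCC[N:4]=[C:5](C)C>>[CH2:7]=[O:8].CCC[NH:4][CH:5](C)C`, which bonds change between the named atoms, and what barrier does the calculation give for it? The bonds to be made are H7-C5 and H8-N4, and the bonds to be broken are H7-C7 and O8-H8. As drawn, from left to right, this step is an uncatalysed transfer of two hydrogens from an alcohol to an imine. The alcohol is methanol, `[CH3:7][OH:8]`: C7 carries O8 and three hydrogens, one of which is H7, and O8 carries H8, the hydroxyl hydrogen. The imine is `CCC[N:4]=[C:5](C)C`, with a double bond between C5 and N4. N4 carries a propyl chain and no hydrogen; C5 carries two methyl groups and no hydrogen either. The two atoms of the imine's double bond are the two atoms that receive a hydrogen. H7 passes from C7 of the alcohol to C5 of the imine, a transfer from carbon to carbon, and H8 passes from O8 to N4, a transfer from oxygen to nitrogen. C7-O8 rises to a double bond, and C5-N4 drops to a single bond. No carbon-carbon bond is made or broken, and the propyl chain and the two methyl groups carry no bond that changes. Two molecules go in and two come out: `[CH2:7]=[O:8]`, formaldehyde, in which C7 keeps two hydrogens and O8 now bears none, and `CCC[NH:4][CH:5](C)C`, a secondary amine, in which C5 now bears the former H7 beside its two methyl groups and N4 now bears the former H8 beside the propyl chain.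

Electronic energies in the gas phase, barriers from the separated molecules; both levels on geometries from B3LYP-D3(BJ)/def2-SVP. This step's barrier is 17.8 kcal/mol at B3LYP-D3(BJ)/def2-SVP and 23.4 kcal/mol at B3LYP-D3(BJ)/def2-TZVP: it moves by +5.6 kcal/mol. That move has a median of +5.8 kcal/mol in its class (92 steps computed alike) and runs from +5.0 kcal/mol to +6.7 kcal/mol in eight of ten: this step lies inside that span. What to allow for on a next step of this class computed alike: 0.9 kcal/mol around the barrier at B3LYP-D3(BJ)/def2-SVP with the class's median added, as in eight of ten or more of these steps. For this step too the sum came within the allowance: 23.6 kcal/mol, 0.2 kcal/mol from its barrier at B3LYP-D3(BJ)/def2-TZVP; taken as it is, the barrier at B3LYP-D3(BJ)/def2-SVP misses that at B3LYP-D3(BJ)/def2-TZVP by 5.6 kcal/mol; this step is itself among the 92 steps counted.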